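Both sides of this step keep the same organic frame: a five-membered lactone ring with an exocyclic methylene group, a five-membered enone ring carrying methyl and methoxy groups, a hydroxyl group on the side chain, and the stereocentres already present in that frame. The step to be assessed is `C=C1C(=O)O[C@H](C2=C(C)[C@@H](OC)CC2=O)[C@@H]1[C@@H](O)C[C:8](C)=[O:4].[MnH:3]<-1<-2(<-[C-]#[O+])(<-[P:7](C)(CC[NH:1]2CC[P:2]1(C)C)C)<-[C-]#[O+]>>C=C1C(=O)O[C@H](C2=C(C)[C@@H](OC)CC2=O)[C@@H]1[C@@H](O)C[C@H:8](C)[O-:4].[Mn+:3]<-1<-2(<-[P:2](C)(C)CC[NH:1]1CC[P:7]2(C)C)(<-[C-]#[O+])<-[C-]#[O+]`. The step is a hydride transfer from manganese to a carbonyl carbon, which gives an ion pair. In the drawing C8-H3 forms while Mn3-H3 breaks, and the acceptor C8 carries O4 as a ketone oxygen beside a methyl group. The neural network potential OrbMol v2 gave both energies and geometries. The ligands of Mn3 at the start include two carbon monoxide ligands and an amine pincer with two dimethylphosphino arms, and the metal also carries H3 as the hydride, while H1 sits on the amine nitrogen N1. This is a single step of the cycle, from a complex taken as formed. The two molecules form a single complex at the start.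

The forecaster had the structures, the type of step, the method and a remark on the start, but no number. The forecaster judged H3 fairly hydridic, with phosphine and amine donors feeding a neutral metal, though it reasoned that the carbon monoxide ligands withdrew part of that density. It regarded C8 as a plain alkyl ketone carbon without activation, and therefore only a middling electrophile. It reasoned that separating charge in the gas phase was costly, but that H1 and the nearby side-chain hydroxyl could together hold the developing alkoxide, which left the ion pair within reach yet uphill, with an open site on the cation and no bond from the alkoxide to the metal. It expected the saddle point to lie only a little above the end, as the collapse of an ion pair needed almost no activation, and it added a share for the contacts that the start had to give up to align the carbonyl. It judged the dimethylphosphino arms too small to hinder the approach. For an uphill step it expected a somewhat late saddle point, with Mn3-H3 well stretched and H3 still some way from C8.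

The answer now turns to the calculation. All three points were computed with paired spins, as a singlet. OrbMol v2 was fitted to ωB97M-V/def2-TZVPD; a small network trained at that level on similar steps corrected its electronic energies. The electronic energies include no zero-point energy, and a hydrogen moves in this step. The measure is gas-phase electronic energy, from the first minimum. The hydride transfer passes through a saddle point 7.6 kcal/mol above the start. One conformer and arrangement of the partners was followed, and a lower one may exist. The guess for the barrier, 15.0 kcal/mol, proved 7.4 kcal/mol too high. Further along, the second minimum sits 3.3 kcal/mol above the first, which leaves the ion pair with a return barrier of 4.3 kcal/mol. For the end minus the start the guess stood at 10.0 kcal/mol, 6.7 kcal/mol too high.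

The geometry of the transfer settles the last part of the forecast. Mn3-H3 comes to 1.72 Å at the transition state, and for Mn3-H3 in the transition structure the forecast stood at 1.80 Å, 0.08 Å too long. C8-H3 is 1.65 Å in the transition structure, and for C8-H3 at the saddle the guess came to 1.50 Å, 0.15 Å too short. O4···H1 is 1.84 Å in the transition structure, and O4-C8 is 1.25 Å in the transition structure. N1-H1 is 1.03 Å at the transition state. The pincer remains on the metal throughout: Mn3-N1 stands at 2.14 Å in the transition structure, and Mn3-P2 is 2.27 Å at the saddle point. Mn3-P7 is 2.25 Å at the saddle. At the end H1 is still on N1 and holds O4, and the two ions lie together as a pair. The drawing leaves it out, but at the end H3 is still held by Mn3 as well. No bond lengths are given for the start and the end, as too few were checked.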